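`COC/[C:10](=[C:7](\C)[N-:4][N+:8]#[C:3]C)[CH3:1]`

H1-C3 has to form and H1-C1 has to break, and here is the step on the board: `COC/[C:10](=[C:7](\C)[N-:4][N+:8]#[C:3]C)[CH3:1]>>COC[C:10](/[C:7](C)=[N:4]\[N:8]=[CH:3]\C)=[CH2:1]`. The step drawn here, read from left to right, is a [1,6] shift of hydrogen from a methyl group, cis to the dipole on the far carbon of the vinyl group, to the nitrile carbon of an N-vinyl nitrile imine, giving an azine. This shift is one of two rival steps of this nitrile imine, and this calculation does not show it to beat the other, ring closure to a 4H-pyrazole.

Let us read the left side slowly. C1 is a methyl carbon carrying H1, and it is joined to C10. C10 also bears the methoxymethyl group and stands in a double bond to C7. C7 carries a methyl group and N4. N4 has the formal negative charge and is joined to N8, which has the formal positive charge and a triple bond to C3. C3 carries a methyl group of its own and has no hydrogen on this side. So H1 has to travel from one end of this chain to the other: going along C1, C10, C7, N4, N8 and C3, we count six heavy atoms.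

Now the right side. C1 is a methylene end. C1-C10 rises to a double bond, C10-C7 drops to a single bond, and C7-N4 rises to a double bond. N8-C3 is drawn as a double bond here, and C3 holds the former H1 beside its methyl group. N4 and N8 are neutral as drawn on this side.

Before we write any energy down, we fix our terms: here the level is B3LYP-D3(BJ)/def2-SVP in the gas phase, energies are told in electronic energy and a barrier is measured from the minimum at the reactant end of the path, save where something else is named. In the same spirit, charges are IAO charges and bond orders are Wiberg bond orders in the IAO basis.

Our marker along the path is H1, with its distances to C1 and to C3. 24% of the way along the stretch of the path in which the bonds change, the electronic energy at B3LYP-D3(BJ)/def2-SVP in the gas phase lies 13.5 kcal/mol above the minimum at the reactant end of the path; H1-C3 measures 1.75 Å (bond order 0.12), H1-C1 measures 1.13 Å (0.82).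

Where does the transition state lie? The transition state comes at 48% of the stretch of the path in which the bonds change. How high does it stand? The climb comes out as a barrier of 19.4 kcal/mol at B3LYP-D3(BJ)/def2-SVP in the gas phase, in electronic energy, above the minimum at the reactant end of the path. Right beside it stands a barrier of 22.3 kcal/mol at ωB97M-V/def2-TZVP//B3LYP-D3(BJ)/def2-SVP in the gas phase, in electronic energy, above the minimum at the reactant end of the path.

How far have H1-C3 and H1-C1 changed at the transition state? The two forming and breaking bonds have made 46% of their change in bond order at the transition state, on average: by that measure (under 40% early, over 60% late) it is central; where it lies on the way, in per cent of the stretch, is another measure. Along the path the bonds change in one stage.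

We look once again at H1, C1 and C3. 51% of the way along the stretch of the path in which the bonds change, the electronic energy at B3LYP-D3(BJ)/def2-SVP in the gas phase lies 19.3 kcal/mol above the minimum at the reactant end of the path; H1-C3 measures 1.34 Å (bond order 0.48), H1-C1 measures 1.38 Å (0.44). The point at 51% of that stretch is not the path's end: its energy stands 42.3 kcal/mol above the minimum at the product end of the path. The step carries a -23.0 kcal/mol reaction energy at B3LYP-D3(BJ)/def2-SVP in the gas phase, in electronic energy, between the minima at the two ends of the path.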